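On seeing `C[CH2:3][CH:8](O)[NH:5][CH:7](N)[NH2:4]>>[H]/[N:5]=[CH:8]\O.[H]/[N:4]=[CH:7]\N.C[CH3:3]`, the forecaster pictured one cyclic motion that would carry a hydrogen across and cut the chain in two places. The drawing gives the frame for that thought. C3 is the methylene carbon of an ethyl group and is bonded to C8, which also bears a hydroxyl group and N5. N5 links C8 to C7, and C7 bears an amino group and N4, the nitrogen that carries H4. In the step, C3-H4 forms, while N4-H4, C7-N5 and C8-C3 break. The atoms C3, C8, N5, C7, N4 and H4 make up a ring of six atoms at the transition state. C7-N4 and C8-N5 rise to double bonds, so one fragment keeps the hydroxyl group, a second keeps the amino group, and the third is the ethyl end capped by H4.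

The forecaster reasoned that a saturated alkyl carbon like C3 could stabilize no incoming charge. It concluded that C8-C3 would have to stretch a long way before C3 could pick up H4. The forecaster judged that the amino group on C7 would assist the cleavage of C7-N5. It also argued that C7-N5 would remain the shorter of the two breaking bonds at the saddle, because it was the shorter bond to begin with. The forecaster reasoned that a strong carbon-carbon bond breaking as a hydrogen arrives on a bare alkyl carbon would push the barrier up. It concluded that the transition state would lie in the middle of the path, neither clearly early nor clearly late.

The calculation locates a saddle point with a single imaginary frequency of 584i cm-1. Along that mode, of the stretching of the four forming and breaking bonds in the imaginary mode, C3-H4 makes up 45%, and of the stretching of the four forming and breaking bonds in the imaginary mode, N4-H4 makes up 23%. The breaking carbon-nitrogen bond starts out with C7-N5 at 1.46 Å at the reactant end of the path, and the optimised saddle has C7-N5 at 1.98 Å at the transition state. The forecast of 1.95 Å for C7-N5 is 0.03 Å shorter than the calculated value and counts as a hit. The carbon-carbon bond comes next, with C8-C3 at 1.54 Å at the reactant end of the path and C8-C3 at 2.46 Å at the transition state. For this bond, the forecast of 2.20 Å for C8-C3 is 0.26 Å shorter than the calculated value. The hydrogen in transit has N4-H4 at 1.02 Å at the reactant end of the path and N4-H4 at 1.12 Å at the transition state. In the same structure it stands with C3-H4 at 1.68 Å, and the other end of its journey has C3-H4 at 1.10 Å at the product end of the path.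

For the question of how far each bond has come, bond orders are Wiberg bond orders in the IAO basis and charges are IAO charges, at B3LYP-D3(BJ)/def2-SVP. The two breaking heavy-atom bonds stand at a C7-N5 bond order of 0.40 at the transition state and a C8-C3 bond order of 0.29. The hydrogen shows an N4-H4 bond order of 0.66 and a C3-H4 bond order of 0.23. The two carbon-nitrogen bonds of the new fragments show a C7-N4 bond order of 1.34 and a C8-N5 bond order of 1.52. Expressed as progress, C7-N5 has made 59% of its change in bond order, and C8-C3 has made 70% of its change in bond order. On the hydrogen's two sides, N4-H4 has made 30% of its change in bond order, and C3-H4 has made 25% of its change in bond order. The four forming and breaking bonds have made 46% of their change in bond order on average. The blind forecast that the transition state would be central holds: this is a central transition state. As for the sequence along the path, along the path C8-C3 changes before C3-H4, and along the path N4-H4 and C3-H4 change together. The path has a single stage.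

Charges can be set side by side for the reactant end and the saddle. The carbon that receives the hydrogen appears in the calculation through C3 with a charge of -0.25 e at the reactant end of the path and C3 with a charge of -0.55 e at the transition state. The nitrogen that gives up the hydrogen has N4 with a charge of -0.56 e at the reactant end of the path and N4 with a charge of -0.47 e at the transition state. The other ring nitrogen has N5 with a charge of -0.41 e at the reactant end of the path and N5 with a charge of -0.48 e at the transition state.

The remaining question is how high the saddle stands. Barriers are counted from the minimum at the reactant end of the path; unless something else is named they are given in electronic energy, in the gas phase, at M06-2X/def2-TZVP//B3LYP-D3(BJ)/def2-SVP. The two ends of the step are separated by an 8.0 kcal/mol reaction energy in electronic energy between the minima at the two ends of the path at M06-2X/def2-TZVP//B3LYP-D3(BJ)/def2-SVP in the gas phase. With the saddle point and the minima on both sides kept as optimised at B3LYP-D3(BJ)/def2-SVP, the barrier in electronic energy above the minimum at the reactant end of the path in the gas phase comes to 67.6 kcal/mol at B3LYP-D3(BJ)/def2-SVP, 78.8 kcal/mol at ωB97M-V/def2-TZVP and 78.1 kcal/mol at M06-2X/def2-TZVP. The blind forecast of 58.0 kcal/mol for the barrier in electronic energy above the minimum at the reactant end of the path at M06-2X/def2-TZVP//B3LYP-D3(BJ)/def2-SVP in the gas phase lies 20.1 kcal/mol under the calculated value.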